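A: Start with the groups in `[CH:1](=[CH2:7])COc1[c:5]c(C2=N[C@@](CS2)(C)C(=O)O)c(O)cc1>>S1C(c2c(ccc3[c:5]2[C@H:1]([CH2:7])CO3)O)=N[C@@](C)(C(=O)O)C1`. C5 is the aryl carbon that carries the radical. One neighbour bears the ether oxygen, and the other bears the ring with sulfur and nitrogen.

B: And the alkene?

A: C1 is its inner carbon, joined to the methylene on that oxygen. C7 is the terminal carbon.

B: Which bonds change?

A: C1-C5 forms, and C7-C1 drops to a single bond. The product as drawn has its unpaired electron on C7. As drawn, the step is a closure of a five-membered ring by an aryl radical onto an allyl group.

B: What would one expect from the structures alone?

A: The forecaster reasoned that a very reactive aryl radical would gain a strong bond and sacrifice only a weak pi bond. That should give an early transition state. It thought the main cost would be bringing the alkene over the radical orbital. The forecaster judged the hydroxyl group and the sulfur ring to be spectators. The ring constraint should compress the forming bond somewhat, compared with intermolecular additions.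

B: So what does the transition state look like?

A: The computed structure has a C1-C5 distance of 2.28 Å at the saddle and C7-C1 measuring 1.35 Å in the transition structure. The guess of 2.32 Å for C1-C5 is 0.04 Å longer than the calculated value.

B: And the alkene bond on either side of it?

A: The computation returns C7-C1 measuring 1.32 Å at the path's start and C7-C1 measuring 1.48 Å in the path's last minimum. The new ring bond shows C1-C5 of length 1.52 Å at the product end of the path.

B: How high is the climb?

A: Both geometries and energies stem from a neural network potential, OrbMol v2. Barriers count from the reactant-side minimum, in gas-phase electronic energy. The closure has a barrier that comes to 3.8 kcal/mol. The blind forecast of 4.8 kcal/mol for the barrier lies 1.0 kcal/mol over the calculated value. The path started from a single starting conformer.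

B: And where does the step finish?

A: The calculation puts it at a reaction energy that comes to -29.8 kcal/mol from start to end of the path. The potential mimics ωB97M-V with def2-TZVPD.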